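The step as drawn: `C1C(Cc2n3ccc(c(C(F)(F)F)c3nn2)C[N:3]2CCC(c3c(cccc3)Cl)CC2)C1.[Br:4][CH2:9]C=C>>C=C[CH2:9][N@+:3]1(Cc2ccn3c(CC4CC4)nnc3c2C(F)(F)F)CC[C@H](c2ccccc2Cl)CC1.[Br-:4]`. In the substrate, N3 carries three carbon groups: two ring carbons and a methylene group that links it to a fused ring system. That ring system bears the trifluoromethyl group on the carbon next to the methylene link. In the allyl bromide, C9 carries Br4 and stands next to the vinyl group.

Which bonds have to change? N3-C9 forms and C9-Br4 breaks. In the product, N3 bears four carbon groups and a formal positive charge, and Br4 is bromide. The drawing shows an SN2 attack on an alkyl halide by a tertiary amine.

What should these structures do to the barrier? The forecaster reasoned that two neutral molecules would become an ion pair, and that the barrier would have to pay for separating charge. The vinyl group beside C9 should lower the barrier. Bromide should help as a good leaving group. The forecaster argued that the large substrate would stabilise the growing dipole. The groups around N3 should raise the barrier. The forecaster thought that the ring bearing the trifluoromethyl group would draw some density from N3. The forecaster concluded that the lowering features would outweigh the raising ones.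

What should the geometry look like? The forecaster expected a clearly stretched carbon-bromine bond at the saddle point. It expected the forming N3-C9 bond to be somewhat longer than a finished one. The forecaster reasoned that allylic stabilisation at C9 and the groups around N3 would keep that bond from being shorter.

How long are the two bonds in the calculation? The optimised structures have a C9-Br4 length of 1.96 Å at the reactant end of the path and an N3-C9 distance of 1.53 Å at the product end. Between these pictures stands the saddle point, with 1.98 Å for N3-C9 and 2.59 Å for C9-Br4 at the saddle. The three reacting atoms there span an angle N3-C9-Br4 of 159° in the transition state. The blind forecast of 2.08 Å for N3-C9 at the transition state came out 0.10 Å too long. For the breaking bond, the forecast of 2.50 Å for C9-Br4 proved 0.09 Å too short.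

What do the electrons do at the transition state? Charges and Wiberg bond orders were taken from GFN2-xTB. The computed structure has N3-C9 with a bond order of 0.36 at the saddle point, beside C9-Br4 with a bond order of 0.43. As for the two partners, the substrate has given up charge at the transition state, and the allyl bromide has taken up charge at the saddle point.

How high is the climb? Coordinates and energies were obtained with a neural network potential, OrbMol v2. The zero is the separated molecules, with gas-phase electronic energy, except where stated. The climb comes out as a barrier of 22.0 kcal/mol. The blind guess of 13.0 kcal/mol for the barrier came out 9.0 kcal/mol too low. The barrier comes from one initial conformer. The potential was built to copy ωB97M-V in def2-TZVPD.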